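Which groups sit on the reacting atoms of `COC[NH2+:4][BH3-:8].Brc1ccc([N:7]=[CH2:9])cc1>>COC[NH:4][BH2:8].Brc1ccc([NH:7][CH3:9])cc1`? N4 bears the methoxymethyl group and H4, is bonded to B8 and carries a formal positive charge. B8 bears H8 and a formal negative charge. In the other molecule, N7 carries a bromophenyl ring with the bromine para to N7, and C9 is a methylene end joined to N7 by a double bond.

The step drawn here, read from left to right, is a transfer of two hydrogens from an amine borane to an imine.

Two bonds form, H4-N7 and H8-C9, and two break, H4-N4 and B8-H8. C9-N7 drops to a single bond.

All of this is drawing. What may be anticipated from it? One would expect the negative charge on boron to give H8 hydride character, and the positive charge on N4 should make H4 acidic. The forecaster pictured both transfers running through one cyclic arrangement that would spare either end a strong charge. The forecaster reasoned that the carbon-nitrogen double bond would give way to two strong single bonds. It judged the borane side to be roughly neutral. It concluded that the step should clearly release energy.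

Before any height means anything, the yardstick has to be fixed. Unless something else is named, an energy here is an electronic energy at ωB97M-V/def2-TZVP on geometries from B3LYP-D3(BJ)/def2-SVP in the gas phase and a barrier is counted from the separated molecules.

How high, then, is the saddle point? The calculation finds a barrier that comes to 8.0 kcal/mol above the separated molecules, in electronic energy at ωB97M-V/def2-TZVP//B3LYP-D3(BJ)/def2-SVP in the gas phase. The blind forecast of 24.0 kcal/mol for the barrier in electronic energy above the separated molecules at ωB97M-V/def2-TZVP//B3LYP-D3(BJ)/def2-SVP in the gas phase came out 16.0 kcal/mol too high.

Is that bare figure the one to trust? Adding the zero-point term gives a barrier that comes to 7.6 kcal/mol above the separated molecules, in electronic energy with zero-point energy at ωB97M-V/def2-TZVP//B3LYP-D3(BJ)/def2-SVP in the gas phase.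

The enthalpy of activation is the heat content of the saddle point minus that of the separated molecules, with zero-point and thermal energy included. For this step the enthalpy term yields a barrier that comes to 6.6 kcal/mol above the separated molecules, in enthalpy at ωB97M-V/def2-TZVP//B3LYP-D3(BJ)/def2-SVP in the gas phase.

And what of free energy, the quantity a rate answers to? The harmonic treatment gives a barrier that comes to 20.9 kcal/mol above the separated molecules, in free energy (harmonic, 1 atm) at ωB97M-V/def2-TZVP//B3LYP-D3(BJ)/def2-SVP in the gas phase. Does the handling of low modes matter? Treating them after Grimme brings a barrier that comes to 21.8 kcal/mol above the separated molecules, in free energy (low modes after Grimme, 1 atm) at ωB97M-V/def2-TZVP//B3LYP-D3(BJ)/def2-SVP in the gas phase.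

One choice remains open, the standard state. On the molar standard state, the harmonic treatment gives a barrier that comes to 19.0 kcal/mol above the separated molecules, in free energy (harmonic, 1 M) at ωB97M-V/def2-TZVP//B3LYP-D3(BJ)/def2-SVP in the gas phase. The Grimme treatment on that same state gives a barrier that comes to 19.9 kcal/mol above the separated molecules, in free energy (low modes after Grimme, 1 M) at ωB97M-V/def2-TZVP//B3LYP-D3(BJ)/def2-SVP in the gas phase.

Where does the step lead? The path has a reaction energy that comes to -28.3 kcal/mol between the minima at the two ends of the path, in electronic energy at ωB97M-V/def2-TZVP//B3LYP-D3(BJ)/def2-SVP in the gas phase. The geometry method itself gives a reaction energy that comes to -28.5 kcal/mol between the minima at the two ends of the path, in electronic energy at B3LYP-D3(BJ)/def2-SVP in the gas phase. The two sides show a reaction energy that comes to -34.3 kcal/mol between the separate, relaxed molecules of the two sides, in electronic energy at ωB97M-V/def2-TZVP//B3LYP-D3(BJ)/def2-SVP in the gas phase. The blind forecast of -26.0 kcal/mol for the reaction energy in electronic energy between the separate, relaxed molecules of the two sides at ωB97M-V/def2-TZVP//B3LYP-D3(BJ)/def2-SVP in the gas phase came out 8.3 kcal/mol too high.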